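Student: Which bonds are made and broken in `c1ccc([NH2+:3][BH3-:8])cc1.C/[CH:6]=[N:5]/C>>c1ccc([NH:3][BH2:8])cc1.C[CH2:6][NH:5]C`, and what does the barrier of this step come to?

Tutor: H3-N5 and H8-C6 have to form, and H3-N3 and B8-H8 have to break. The step drawn here, read from left to right, is a transfer of two hydrogens from an amine borane to an imine.

Take the left side of the drawing. In the amine borane, `[BH3-:8][NH2+:3]c1ccccc1`, boron and nitrogen are bonded directly to each other. N3 carries a six-membered benzene ring, B8, H3 and one further hydrogen, and as drawn it bears the formal positive charge. B8 carries H8 and two further hydrogens, and it bears the formal negative charge. The two hydrogens that move therefore start on neighbouring atoms, H3 on nitrogen and H8 on boron.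

The imine, `C/[CH:6]=[N:5]/C`, is neutral as drawn. C6 carries a methyl group and one hydrogen, N5 carries a methyl group, and a double bond joins C6 to N5. Each end of that double bond receives one hydrogen: H3 ends on N5, and H8 ends on C6. C6-N5 drops to a single bond. A single line joins N3 to B8 on both sides of the drawing.

Now the right side. The imine has become an amine, `C[CH2:6][NH:5]C`, in which C6 bears two hydrogens, one of them the former H8, and N5 bears the former H3. In `[BH2:8][NH:3]c1ccccc1`, N3 retains the ring and one hydrogen, B8 retains two hydrogens, and the formal charges are gone.

Gas phase, electronic energies, barriers from the separated molecules; the geometries come from B3LYP-D3(BJ)/def2-SVP. -7.6 kcal/mol: by so much this step's barrier moves from B3LYP/def2-SVP, 10.2 kcal/mol, to B3LYP-D3(BJ)/def2-SVP, 2.6 kcal/mol. The 52 steps of its class computed alike show -7.4 kcal/mol in the median for that change, eight of ten between -8.0 kcal/mol and -6.5 kcal/mol: this step lies inside that span. A next step of this class computed alike: its barrier at B3LYP/def2-SVP plus the class's median, give or take 0.9 kcal/mol, is what to expect at B3LYP-D3(BJ)/def2-SVP: it held in eight of ten or more of these steps. On this step itself 10.2 kcal/mol with the median added gives 2.8 kcal/mol, 0.2 kcal/mol from the 2.6 kcal/mol at B3LYP-D3(BJ)/def2-SVP: within that allowance; without the median added the miss is 7.6 kcal/mol; this step is itself among the 52 steps counted. With the geometries unchanged, a better level, ωB97M-V/def2-TZVP, gives this step a barrier of 10.2 kcal/mol.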